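Let us start with what the drawing shows, taking `[H]/N=[C:9](C)/[CH:7]=[C:2](/C)[O:4]C` as it stands on the board. C9 is the imine carbon: it carries a methyl group, the nitrogen with its hydrogen, and the bond to C7. C7 bears one hydrogen and is doubly bonded to C2. C2 carries a methyl group and the methoxy oxygen O4, and O4 has its own methyl group.

Now the products, `[H]/N=[C:9](\C)[O:4]C` and `C[C:2]#[CH:7]`. The methoxy oxygen ends up on the imine carbon, and the two alkene carbons leave as propyne. Reading the bonds one by one: C9-O4 forms. C9-C7 breaks. C2-O4 breaks. C2-C7 is drawn double in the reactant and triple in the alkyne. At the saddle point the reacting atoms C9, C7, C2 and O4 form a ring of four atoms.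

The saddle point and the minima on both sides of it are optimised once, at B3LYP-D3(BJ)/def2-SVP, and each further level is a single point on those structures. Two things are open for us. How high is the barrier for this exchange? And how far does that number differ from one level to the next?

We need a convention before any energy goes on the board: unless something else is named, an energy here is an electronic energy at B3LYP-D3(BJ)/def2-SVP in the gas phase, and a barrier is counted from the minimum at the reactant end of the path.

For the barrier itself, keeping the structures of the saddle point and of the minima on both sides as B3LYP-D3(BJ)/def2-SVP gave them, the barrier in electronic energy above the minimum at the reactant end of the path in the gas phase is 93.4 kcal/mol at B3LYP-D3(BJ)/def2-SVP, 94.4 kcal/mol at B3LYP/def2-SVP and 93.3 kcal/mol at ωB97M-V/def2-TZVP.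

The reaction energies get their own corner of the board. At the level of the geometries we write down a 30.5 kcal/mol reaction energy in electronic energy between the minima at the two ends of the path at B3LYP-D3(BJ)/def2-SVP in the gas phase. Beside it goes a 30.5 kcal/mol reaction energy in electronic energy between the minima at the two ends of the path at B3LYP/def2-SVP//B3LYP-D3(BJ)/def2-SVP in the gas phase. The third entry is a 26.7 kcal/mol reaction energy in electronic energy between the minima at the two ends of the path at ωB97M-V/def2-TZVP//B3LYP-D3(BJ)/def2-SVP in the gas phase.

Now the shifts in the barrier, in the same order of levels. To begin, set against B3LYP-D3(BJ)/def2-SVP, B3LYP/def2-SVP//B3LYP-D3(BJ)/def2-SVP moves the barrier, counted from the minimum at the reactant end of the path, by 1.0 kcal/mol, which counts as about the same, both in electronic energy in the gas phase. Then, set against B3LYP-D3(BJ)/def2-SVP, ωB97M-V/def2-TZVP//B3LYP-D3(BJ)/def2-SVP moves the barrier, counted from the minimum at the reactant end of the path, by 0.0 kcal/mol, which counts as about the same, both in electronic energy in the gas phase.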